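The problem as set: for `[H]/[N:9]=[C:3](/N)[C:4](C)(O)[NH:6]C>>C[NH:6][C:3]1(N)[NH:9][C:4]1(C)O`, how high is the barrier, and how long are N6-C3, C4-N9 and C4-N6 at the transition state? The convention of the answer is this: the level is B3LYP-D3/TZVP in the gas phase and the energies are given in electronic energy, unless something else is named; a barrier is counted from the reactant as the data set optimised it on its own. The RGD1 data set gives the energies, at B3LYP-D3/TZVP; ours, on the set's geometries, are the bond orders and charges, at B3LYP-D3(BJ)/def2-SVP; the set assigned the saddle point to this reaction with a trained classifier, and it reports no path followed from it at a DFT level.

What has to be known at the start is which bonds change, and the drawn structures tell that. In the reactant `[H]/[N:9]=[C:3](/N)[C:4](C)(O)[NH:6]C` the methylamino nitrogen N6 sits on C4, which also bears a methyl and a hydroxyl group. C3 is bonded to C4, bears an amino group, and is double-bonded to N9. In the product `C[NH:6][C:3]1(N)[NH:9][C:4]1(C)O` N6 sits on C3, and N9 is bonded to both carbons, so C3, N9 and C4 make a ring of three atoms. Three bonds are therefore at stake. N6-C3 forms. C4-N9 forms. C4-N6 breaks. Between the two drawings, C3-N9 drops to a single bond. The four reacting atoms make a ring of four at the transition state.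

What kind of saddle point would a solver picture from this alone? The forecaster pictured N6 bridging the two carbons, with both of its bonds to them stretched by like amounts. It reasoned that the methyl and hydroxyl groups on C4 should help the old bond to N6 loosen, so that this bond would be somewhat the longer of the two. The forecaster argued that the amidine carbon should be a reluctant taker of a migrating nitrogen. It also reasoned that a bridging nitrogen and a closing small ring at once should make the transition state costly, and it expected a product above the reactant in energy.

How long are the three distances, then? The calculation gives 1.58 Å for N6-C3 and 2.44 Å for C4-N9 and 2.12 Å for C4-N6 at the transition state. On the forming bond of the migrating nitrogen: the forecast of 1.94 Å for N6-C3 was 0.36 Å too long. On the breaking bond: the forecast of 1.98 Å for C4-N6 was 0.14 Å too short, which counts as a hit.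

A length alone does not say how much bonding there is, so a second quantity is needed: by bond order is meant the Wiberg bond order in the IAO basis, by charge the IAO charge, at B3LYP-D3(BJ)/def2-SVP on the data set's geometries. On how far each bond of N6 has come: N6-C3 has made 72% of its change in bond order at the transition state, and C4-N6 has made 68% of its change in bond order. What about the ring closure? Here C4-N9 has made 17% of its change in bond order, and N6-C3 is further along than C4-N9 at the transition state. The former double bond appears as C3-N9 with a bond order of 1.24 at the transition state. Where does charge sit in this picture? The calculation finds a charge of -0.73 e on N9 and a charge of 0.34 e on C4.

Now the energy, the question that the structures answer worst. How high does the saddle point stand? The calculation gives a barrier in electronic energy at B3LYP-D3/TZVP in the gas phase (above the reactant as the data set optimised it on its own) that comes to 82.9 kcal/mol. On that height: the blind forecast of 52.0 kcal/mol for the barrier in electronic energy at B3LYP-D3/TZVP in the gas phase (above the reactant as the data set optimised it on its own) was 30.9 kcal/mol too low.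

Where does the product stand? The calculation gives a 29.6 kcal/mol reaction energy in electronic energy at B3LYP-D3/TZVP in the gas phase (between the molecules of the two sides, each as the data set optimised it on its own). For the way back it gives a 53.3 kcal/mol reverse barrier in electronic energy at B3LYP-D3/TZVP in the gas phase (above the product as the data set optimised it on its own).

The answer: a barrier of 82.9 kcal/mol in electronic energy at B3LYP-D3/TZVP in the gas phase (above the reactant as the data set optimised it on its own); N6-C3 at 1.58 Å and C4-N9 at 2.44 Å and C4-N6 at 2.12 Å at the transition state.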